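`CC(C)/[CH:1]=[S+:4]/[O-:6].C[C:8]#[C:2]C(F)F`

Two bonds have to be made, C1-C8 and O6-C2, in this step: `CC(C)/[CH:1]=[S+:4]/[O-:6].C[C:8]#[C:2]C(F)F>>CC(C)[C@H:1]1[S:4][O:6][C:2](C(F)F)=[C:8]1C`. No bond breaks as drawn. C1-S4 drops to a single bond. C8-C2 drops to a double bond. S4-O6 is drawn single on both sides.

As drawn, from left to right, this step is a 1,3-dipolar cycloaddition of a sulfine (a thiocarbonyl oxide) to an alkyne.

I read the left side now. C1 carries the isopropyl group and a double bond to S4. S4 holds the formal plus charge. O6 sits on S4 and holds the formal minus charge. That gives me a chain of three atoms: C1, S4, O6. The other partner is the alkyne. C8 carries the methyl group. C2 carries the difluoromethyl group. C8-C2 is the triple bond.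

Now the right side. C1 is joined to C8, the carbon with the methyl group. O6 is joined to C2, the carbon with the difluoromethyl group. So the chain and the alkyne close a ring. The ring as drawn has five atoms: C1, S4, O6, C2, C8. S4 and O6 carry no formal charge there. The isopropyl group stays on C1.

Which atom meets which is settled by the drawing. Three things are open for me: the place of the transition state, its height, and the order of the two new bonds.

I need my terms before any number. Here, unless something else is named, an energy here is an electronic energy at B3LYP-D3(BJ)/def2-SVP in the gas phase, and a barrier is counted from the complex of the two partners. Also, the charges are IAO charges and the bond orders are of Wiberg's kind, in the IAO basis.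

Now I walk the path from the reactant end. The atoms to watch are C1 and C8, then O6 and C2. 1% into the stretch of the path in which the bonds change, the electronic energy at B3LYP-D3(BJ)/def2-SVP in the gas phase stands at 9.1 kcal/mol above the complex of the two partners; C1-C8 is 2.72 Å long (bond order 0.05), O6-C2 is 2.52 Å long (0.06).

Where does the transition state lie? The transition state comes at 40% of the stretch of the path in which the bonds change. Judged by how far the bond changes have come, the transition state is early.

How high is it? I write down a barrier of 18.0 kcal/mol in electronic energy above the complex of the two partners at B3LYP-D3(BJ)/def2-SVP in the gas phase. Right beside it stands a barrier of 25.3 kcal/mol in electronic energy above the complex of the two partners at ωB97M-V/def2-TZVP//B3LYP-D3(BJ)/def2-SVP in the gas phase.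

Do C1-C8 and O6-C2 change together or one after the other? C1-C8 reaches half of its change at 51% of the stretch of the path in which the bonds change, and O6-C2 reaches half of its change at 56% of that stretch. Along the path the bonds change in one stage.

Now I return to C1 and C8, and to O6 and C2. 97% into the stretch of the path in which the bonds change, the electronic energy at B3LYP-D3(BJ)/def2-SVP in the gas phase stands at 32.1 kcal/mol below the complex of the two partners; C1-C8 is 1.63 Å long (bond order 0.95), O6-C2 is 1.43 Å long (0.98).

At 97% of that stretch the path is not yet at its end: the energy there lies 26.2 kcal/mol above the minimum at the product end of the path. The step as a whole has a -58.3 kcal/mol reaction energy in electronic energy between the minima at the two ends of the path at B3LYP-D3(BJ)/def2-SVP in the gas phase. Oxidised sulfur needs a larger basis than def2-SVP. On the same geometries the more reliable ωB97M-V/def2-TZVP gives this step a reaction energy of -48.4 kcal/mol.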